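`C[Si](C)(C)C[C:1](=O)[O:3]/[CH:2]=[CH:9]\[CH:7]=[N:8]\C>>C[Si](C)(C)C[C:1](=O)[N:8](C)/[CH:7]=[CH:9]\[CH:2]=[O:3]`

`C/[N:8]=[CH:7]/[CH:9]=[CH:2]\[O:3][C:1](=O)c1cccc([N+](=O)[O-])c1>>C[N:8](/[CH:7]=[CH:9]\[CH:2]=[O:3])[C:1](=O)c1cccc([N+](=O)[O-])c1`

One class holds both reactions shown: taken from left to right as drawn, either one is a 1,5-shift of an acyl group from oxygen to nitrogen.

Same in both reactions: the chain O3, C2, C9, C7, N8, with a methyl group on N8 and the carbonyl carbon C1 as the acyl carbon. Left-hand side, for each member: C1 is attached to O3, so the acyl group sits as an ester on one end of the chain. C2 and C9 share a double bond, and the other end is an imine, with C7 doubly bonded to N8. Right-hand side, for each member: the acyl group sits on N8 as an amide, C7 and C9 share the double bond, and C2 is an aldehyde carbon.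

Bond by bond, told once for both: N8-C1 is the new bond, and O3-C1 is lost. C2-O3 rises to a double bond, and so does C7-C9. C9-C2 drops to a single bond, and so does N8-C7.

Now the one changed group, the group on C1. In the (trimethylsilyl)methyl member it is a methylene carbon carrying a silicon with three methyl groups. In the 3-nitrophenyl member it is a benzene ring with a nitro group meta to the ring carbon attached to C1. On the left-hand side this group stands on C1 right beside O3; on the right-hand side it stands on C1 right beside N8. So it sits directly on an atom whose bonds change, on both sides. The silicon is one carbon away from C1, and the nitro group is out on the ring.

Only the medium changes; the reaction energies stay electronic and at B3LYP-D3(BJ)/def2-SVP; the structures of reactants and products were optimised once, in the gas phase, and both media use them; for both members the reaction energy is taken between the reactant and the product, each at its lowest located minimum, right-hand side less left-hand side; which member has the lower, that is the more negative, reaction energy is said only for differences above 1.0 kcal/mol.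

In the gas phase, -6.1 kcal/mol is computed as the reaction energy of the (trimethylsilyl)methyl member, -4.7 kcal/mol as that of the 3-nitrophenyl member; the (trimethylsilyl)methyl member's reaction energy is the lower of the two, by 1.4 kcal/mol.

In a conductor-like polarizable continuum model of toluene the (trimethylsilyl)methyl member shows a reaction energy of -8.0 kcal/mol, the 3-nitrophenyl member one of -7.0 kcal/mol; neither is named as the lower, since 1.0 kcal/mol is too close to call.

Run the 3-nitrophenyl member's reaction forwards and the (trimethylsilyl)methyl member's backwards, on paper: the energy of that exchange is the 3-nitrophenyl member's reaction energy less the (trimethylsilyl)methyl member's.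

Putting the conductor-like model of toluene in place of the gas phase shifts the (trimethylsilyl)methyl member's reaction energy by -1.9 kcal/mol and the 3-nitrophenyl member's by -2.3 kcal/mol; the difference was +1.4 kcal/mol and becomes +1.0 kcal/mol: a change of 0.4 kcal/mol.

For this class the count runs over 168 pairs, which draw on 147 reactions: signs aside, the median is 1.0 kcal/mol for a reaction energy's shift and 0.6 kcal/mol for a difference's change, and 1.2 kcal/mol bounds the change in eight pairs out of ten; a lower member can be named in the gas phase in 107 pairs: in the conductor-like model of toluene the same member is lower in 95, the other in none, and the call is too close in 12; this pair was itself counted.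

On a further pair from this class, take the difference in the conductor-like model of toluene to be its value in the gas phase: within 1.2 kcal/mol of that value eight times out of ten; of the 107 ranked pairs the ranking survives in 95; single reaction energies are shifted more, but less than twice as much: 1.0 kcal/mol against 0.6 kcal/mol in the median; the counts compare one setting with the other and give no verdict on the continuum model.

For this pair the rule is off by 0.4 kcal/mol, a miss within the 1.2 kcal/mol that covers eight pairs in ten; the ranking that can be given in the gas phase, with the (trimethylsilyl)methyl member lower, is too close to call in the conductor-like model of toluene.

How often such an estimate holds was counted on some computed cases of the class; for further cases it may hold less often.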